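`C=CC[N+:8](=[CH2:7])[O-:2].C/[CH:6]=[CH:9]/C>>C=CC[N:8]1[CH2:7][C@@H:6](C)[C@H:9](C)[O:2]1`

`C=CC[N+:8](=[CH2:7])[O-:2].C/[CH:6]=[CH:9]/C(F)(F)F>>C=CC[N:8]1[CH2:7][C@H:6](C)[C@@H:9](C(F)(F)F)[O:2]1`

The pair shown is made of two reactions of a single class: from left to right as drawn, a 1,3-dipolar cycloaddition of a nitrone to an alkene each time.

One change separates the two drawings: where the methyl member has a methyl group on C9, the trifluoromethyl member has a trifluoromethyl group. On the left-hand side of each reaction stand two separate molecules. Both members share one of them: a nitrone whose N8 bears a formal positive charge, an allyl group, a double bond to the methylene carbon C7 and a single bond to O2, which bears a formal negative charge. The other is an open-chain alkene with a double bond between C6 and C9, C6 carrying a methyl group and C9 the group that varies. On the right-hand side of each stands one molecule, with a five-membered ring made of O2, N8, C7, C6 and C9. Two new bonds close that ring: C7-C6 forms and O2-C9 forms. C7-N8 drops to a single bond, and C6-C9 drops to a single bond. The formal charges on N8 and O2 are gone, and no pair of atoms joined on the left is parted on the right. The varied group stands directly on C9 on both sides: an alkene carbon on the left-hand side, and on the right-hand side a ring carbon bonded to O2.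

Structures are not part of the comparison: reactants and products are the gas-phase ones in both media; only the medium changes; the reaction energies stay electronic and at B3LYP-D3(BJ)/def2-SVP; either member's reaction energy is a difference between the separate, relaxed molecules of the two sides: right-hand side less left-hand side; reaction energies are ranked with their signs, the more negative being the lower, and not ranked at 1.0 kcal/mol or less apart.

The methyl member's reaction energy in the gas phase amounts to -31.8 kcal/mol, the trifluoromethyl member's to -32.9 kcal/mol, so that the trifluoromethyl member lies 1.1 kcal/mol lower.

In a conductor-like polarizable continuum model of toluene the methyl member shows a reaction energy of -30.4 kcal/mol, the trifluoromethyl member one of -30.8 kcal/mol; the two differ by 0.4 kcal/mol: too close to call.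

The trifluoromethyl member's reaction energy less the methyl member's equals the energy of an exchange on paper, in which the trifluoromethyl member's reaction runs forwards and the methyl member's backwards.

The methyl member's reaction energy shifts by +1.4 kcal/mol between the gas phase and the conductor-like model of toluene; the trifluoromethyl member's shifts by +2.1 kcal/mol; with its sign, the difference is -1.1 kcal/mol before and -0.4 kcal/mol after the change, 0.7 kcal/mol apart.

For 286 pairs from 353 reactions of the class, one reaction energy shifts by 2.1 kcal/mol and a pair's difference by 0.4 kcal/mol (median sizes); in eight pairs out of ten the difference changes by 0.7 kcal/mol at most; for the 195 pairs that can be ranked in the gas phase, the ranking in the conductor-like model of toluene is the same in 176, reversed in none and too close to call in 19; this pair is part of that count.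

On a further pair from this class, estimate the difference in the conductor-like model of toluene by the one in the gas phase; eight times out of ten the two lie within 0.7 kcal/mol; the ranking is kept in 176 of 195 ranked pairs; single reaction energies are shifted at least twice as much, 2.1 kcal/mol against 0.4 kcal/mol in the median; what is measured is the change of medium, not the error of the continuum model.

For this pair the rule is off by 0.7 kcal/mol, a miss within the 0.7 kcal/mol that covers eight pairs in ten; in the gas phase the lower reaction energy belongs to the trifluoromethyl member; in the conductor-like model of toluene the call is too close.

How often such an estimate holds was counted on some computed cases of the class; for further cases it may hold less often.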